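The groups at the reacting atoms can be read from the drawn reaction, `C/[CH:8]=[C:5](\C)N.C[CH2:9][O:7]N>>C[CH:8]([C:5](C)(N)[O:7]N)[CH2:9]C`.

A carbon-carbon bond forms, a carbon-oxygen bond forms, a carbon-oxygen bond breaks and a carbon-carbon double bond becomes a single bond: this step and the other members of its class, steps that start from two molecules, taken from a public data set and computed anew, share this pattern of bonds. The class takes in which changing bonds share an atom and leaves out all else in a structure; in size the members go up to 10 non-hydrogen atoms.

What sits on the double bond? One molecule is an enamine with its double bond between C8 and C5. C5 bears an amino group and a methyl group; C8 bears a methyl group and one hydrogen.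

What sits on the other partner? It is the ethyl ether of hydroxylamine. C9 is the methylene carbon of the ethyl group, with a methyl group on it, and O7 links C9 to an amino nitrogen.

Which bonds change? C9-O7 breaks. C9-C8 forms and O7-C5 forms. C5-C8 drops to a single bond. At the saddle point the reacting atoms C5, C8, C9 and O7 form a ring of four atoms.

What is new in the product? C8 now bears the ethyl group. C5 now bears the aminooxy group through O7, and its neighbours include both an oxygen and a nitrogen.

Geometries from B3LYP-D3(BJ)/def2-SVP; on them electronic energies in the gas phase, barriers from the separated molecules.

This step's barrier is 67.5 kcal/mol at B3LYP-D3(BJ)/def2-SVP and 77.4 kcal/mol at ωB97M-V/def2-TZVP: it moves by +9.9 kcal/mol. Its class, 179 steps computed alike, has a median of +5.3 kcal/mol for that change, with eight of ten from +2.7 kcal/mol to +9.2 kcal/mol: this step lies over the upper end of that span. The barrier at ωB97M-V/def2-TZVP of a next step computed alike is estimated by its barrier at B3LYP-D3(BJ)/def2-SVP with the class's median added, give or take 3.9 kcal/mol: of the steps counted, eight of ten or more bear that out. This step's own two misses: 9.9 kcal/mol with nothing added, 4.6 kcal/mol with the median added (72.8 kcal/mol against 77.4 kcal/mol); the second is outside the allowance. The 179 steps counted include this step.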